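`c1(CNc2[c:9]([O-:7])c(cc(c2)C(=O)N2CCCC2)NCc2nccs2)sccn1.C=C[CH2:8][Br:2]`

Bonds to keep track of: O7-C8 and C8-Br2, in `c1(CNc2[c:9]([O-:7])c(cc(c2)C(=O)N2CCCC2)NCc2nccs2)sccn1.C=C[CH2:8][Br:2]>>C(Nc1cc(cc([c:9]1[O:7][CH2:8]C=C)NCc1nccs1)C(N1CCCC1)=O)c1nccs1.[Br-:2]`. O7-C8 forms and C8-Br2 breaks, so that is one bond each way. As drawn, the step is a displacement of halide from an alkyl halide by an aryloxide.

Note to self: read the structures properly before touching any number. O7 is the anionic oxygen on ring carbon C9, and C9-O7 is drawn as a single bond on both sides. Each of the two ring carbons next to C9 carries an amino nitrogen, and that nitrogen is linked through a methylene to a five-membered ring holding nitrogen and sulfur. The ring position opposite C9 carries the pyrrolidine amide. On the other partner, C8 is a methylene carbon bonded to Br2 and to the vinyl group. In the product, the vinyl group is unchanged on C8, O7 is an ether oxygen between C8 and C9, and bromine has left as bromide. The amide and both side arms are drawn the same on the two sides.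

So the open questions are these. How long are O7-C8 and C8-Br2 at the transition state? How much bonding does each have there? What does the bond from O7 to the ring look like? Which partner gives up electrons? And how high is the barrier?

Lengths come before anything else. The saddle point shows O7-C8 measuring 2.04 Å and C8-Br2 at 2.56 Å in the transition structure. For comparison, the two reference distances are a C8-Br2 distance of 1.98 Å at the path's start and an O7-C8 distance of 1.45 Å in the path's last minimum.

Now the bonding. Wiberg bond orders and charges stem from GFN2-xTB. The saddle point has a bond order of 0.33 for O7-C8 at the saddle and a bond order of 0.38 for C8-Br2. The ring side of O7 comes in with a bond order of 1.27 for C9-O7.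

Which way do the electrons go? The substrate has given up charge at the saddle point, and the allyl bromide has taken up charge at the saddle point.

Last question, the height. OrbMol v2 (a neural network potential) supplied the energies and geometries. The measure is gas-phase electronic energy, from the two partners' complex, except where stated. For this displacement, the computation returns a 17.8 kcal/mol barrier. The path was traced from one initial conformer. The potential was trained to match ωB97M-V/def2-TZVPD.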